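In `C[C:2]#[N+:6][N-:10][C:7](c1ccccc1Cl)=[C:3](C)[CH3:5]>>C/[CH:2]=[N:6]/[N:10]=[C:7](/c1ccccc1Cl)[C:3](C)=[CH2:5]` the bond to be made is H5-C2 and the bond to be broken is H5-C5. The step drawn here, read from left to right, is a [1,6] shift of hydrogen from a methyl group, cis to the dipole on the far carbon of the vinyl group, to the nitrile carbon of an N-vinyl nitrile imine, giving an azine. This shift is one of two rival steps of this nitrile imine, and this calculation does not show it to beat the other, ring closure to a 4H-pyrazole.

What is the starting molecule? It is a nitrile imine built on the chain C2, N6, N10. C2 carries a methyl group and is drawn triply bonded to N6; N6 bears the formal positive charge and N10 the formal negative charge. N10 is joined to C7, which bears an ortho-chlorophenyl group and is drawn doubly bonded to C3. C3 bears two methyl groups. C5 is the carbon of one of them, and H5 is one of its three hydrogens.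

What becomes of the carbon that loses H5? C5 ends as a methylene end, and C5-C3 rises to a double bond. C3-C7 drops to a single bond, and C7-N10 rises to a double bond.

And what does the receiving carbon look like in the product? C2 now carries the former H5 beside its methyl group, and N6-C2, drawn triple in the nitrile imine, is drawn double in the azine. The azine is a neutral chain of two carbon-nitrogen double bonds, C2 to N6 and N10 to C7, with a single bond between the two nitrogens and no formal charge on either.

A solvent model enters by single points alone, on the geometries optimised in the gas phase; a barrier is counted from the reactant at its lowest located minimum; one level serves throughout, B3LYP-D3(BJ)/def2-SVP, and the energies are electronic. From the gas phase to a conductor-like polarizable continuum model of acetonitrile this step's barrier goes from 24.1 kcal/mol to 23.3 kcal/mol, a shift of -0.8 kcal/mol with the change of medium. Looking at all 99 counted steps of this class, the median shift of the barrier is -0.7 kcal/mol; eight of ten lie between -1.1 kcal/mol and -0.3 kcal/mol; this step, itself counted, lies within that span. As for a further step of this class, the barrier in the conductor-like model of acetonitrile is estimated as the one in the gas phase less 0.7 kcal/mol, the margin being 0.4 kcal/mol, the span's greatest distance from the median; that margin is on the change of medium alone; the margin of this class is larger than half of its median shift (0.4 kcal/mol against 0.7 kcal/mol): in eight of ten counted steps the barrier shifts the same way, by -1.1 kcal/mol at one end and -0.3 kcal/mol at the other, so the class gives the direction and not the size. This step's barrier by the rule is 24.1 kcal/mol less 0.7 kcal/mol, which is 23.4 kcal/mol, while the conductor-like model of acetonitrile gives 23.3 kcal/mol; the gap, 0.1 kcal/mol, lies inside the margin; the barrier in the gas phase, left as it is, lies 0.8 kcal/mol from the value computed in the conductor-like model of acetonitrile.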